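I start with the drawing: `O=C(C(F)(F)F)[C:3]1([N+:4](=[O:8])[O-:1])CCC[CH2:7]1>>O=C(C(F)(F)F)[C:3]1=[CH:7]CCC1.[N:4](=[O:8])[OH:1]`. C3 is a ring carbon with no hydrogen on it. It carries two groups, the nitro group through N4 and a carbonyl group that ends in a trifluoromethyl group. C7 is its neighbour in the ring, and C7 holds H7. The ring has five carbons on both sides of the arrow. O1 and O8 both sit on N4.

Now I write down what must change. Two bonds break and one forms. C3-N4 breaks. H7-C7 breaks. H7-O1 is the new bond. C7-C3 rises to a double bond. So H7 ends up on O1, and N4 leaves the ring with both of its oxygens.

As drawn, from left to right, this step is a five-centre loss of nitrous acid from a nitroalkane.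

The saddle point has a shape too. It is s-trans: the non-reacting carbonyl group on C3 has its oxygen on the side of its bond to C3 away from the forming double bond C7-C3.

How high is that saddle point? I need a convention before I can quote anything. Here it is: unless the sentence names something else, read every energy as electronic energy at ωB97M-V/def2-TZVP on geometries from B3LYP-D3(BJ)/def2-SVP in the gas phase and every barrier as measured from the reactant at its lowest located minimum. The calculation finds a 43.6 kcal/mol barrier at ωB97M-V/def2-TZVP//B3LYP-D3(BJ)/def2-SVP in the gas phase, in electronic energy, above the reactant at its lowest located minimum.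

Is that the one barrier of this step? I hold the geometries still and change the level alone. Side by side, on the geometries optimised at B3LYP-D3(BJ)/def2-SVP, the saddle point's and those of the minima on both sides, the barrier in electronic energy above the reactant at its lowest located minimum in the gas phase comes to 38.7 kcal/mol at B3LYP-D3(BJ)/def2-SVP, 40.1 kcal/mol at B3LYP/6-31G(d), 40.4 kcal/mol at B3LYP-D3(BJ)/6-31G(d), 44.5 kcal/mol at M06-2X/def2-TZVP and 43.6 kcal/mol at ωB97M-V/def2-TZVP.

Next I take each level in turn against the level that made the geometries. I start with the plain hybrid functional on the split-valence basis: set against B3LYP-D3(BJ)/def2-SVP, B3LYP/6-31G(d)//B3LYP-D3(BJ)/def2-SVP raises the barrier, counted from the reactant at its lowest located minimum, by 1.4 kcal/mol; both barriers are in electronic energy in the gas phase. I add the dispersion term to it: set against B3LYP-D3(BJ)/def2-SVP, B3LYP-D3(BJ)/6-31G(d)//B3LYP-D3(BJ)/def2-SVP raises the barrier, counted from the reactant at its lowest located minimum, by 1.7 kcal/mol; both barriers are in electronic energy in the gas phase. Then I go to the other functional: set against B3LYP-D3(BJ)/def2-SVP, M06-2X/def2-TZVP//B3LYP-D3(BJ)/def2-SVP raises the barrier, counted from the reactant at its lowest located minimum, by 5.8 kcal/mol; both barriers are in electronic energy in the gas phase.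

That settles the top of the path. One question remains: where does the step lead, once the ring alkene and the acid stand at the far end?

This path shows a reaction energy of 10.6 kcal/mol at B3LYP-D3(BJ)/def2-SVP in the gas phase, in electronic energy, between the minima at the two ends of the path. The step has a reaction energy of 8.3 kcal/mol at ωB97M-V/def2-TZVP//B3LYP-D3(BJ)/def2-SVP in the gas phase, in electronic energy, between the minima at the two ends of the path.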